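`C[C:2]([CH:3]=[CH2:5])=[CH2:4].O=C1OC[CH:1]=[CH:6]1`

Both reactions start from the same lactone, `O=C1[CH:6]=[CH:1]CO1`, a ring of five atoms whose double bond joins C1 and C6. C6 carries the carbonyl carbon of the ring, and C1 carries the ring methylene. Both also use the same four-carbon diene chain, running C4, C2, C3, C5, with methylene ends at C4 and C5. The bond changes are shared as well. C5-C1 forms and C4-C6 forms. In the same step, C1-C6, C5-C3 and C2-C4 each drop to a single bond, and C3-C2 rises to a double bond.

What differs is one group on C2. In `[CH2:5]=[CH:3][C:2](=[CH2:4])C` it is the methyl group, joined to C2 through carbon. In `[CH2:5]=[CH:3][C:2](=[CH2:4])OC(C)=O` it is the acetoxy group, joined to C2 through oxygen. C2 itself gains no new bond, but it stands next to C4, which does. C5 is reached from C2 by way of C3.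

That leaves three questions. What does this change do to the barrier? What happens at the two new bonds? Where does each reaction end?

The barrier comes into view once the energies are defined. Unless something else is named, an energy here is an electronic energy at ωB97M-V/def2-TZVP on geometries from B3LYP-D3(BJ)/def2-SVP in the gas phase, and a barrier is counted from the separated molecules. Each member's transition state is the exo one; the endo paths are not compared here. In the calculation, from the methyl member to the acetoxy member the barrier in electronic energy above the separated molecules at ωB97M-V/def2-TZVP//B3LYP-D3(BJ)/def2-SVP in the gas phase goes down by 3.6 kcal/mol, from 21.6 kcal/mol to 18.0 kcal/mol.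

How far along the path does each transition state stand? Bond orders are Wiberg bond orders in the IAO basis, at B3LYP-D3(BJ)/def2-SVP. On position, the transition state is early in both members.

C4 stands next to the group. The bond to ask about now is C4-C6, and then C5-C1. How long is each one at the saddle point? In the optimised structures, C4-C6 at the transition state of the methyl member, 2.31 Å, is longer than C5-C1, 2.19 Å. Turning to the other group, C5-C1 at the transition state of the acetoxy member, 2.19 Å, is shorter than C4-C6, 2.32 Å. Across the pair, the two members are about the same in the C5-C1 distance, the C4-C6 distance, the share of its change in bond order that C5-C1 has made and the share of its change in bond order that C4-C6 has made, all at the transition state.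

Now the end of the step. Each product keeps the lactone ring and adds a new ring of six atoms, made up of C1, C5, C3, C2, C4 and C6. The double bond now lies at C3-C2, and the varied group stays on C2. From the starting molecules to these products, the reaction energy in electronic energy between the separate, relaxed molecules of the two sides at ωB97M-V/def2-TZVP//B3LYP-D3(BJ)/def2-SVP in the gas phase for the acetoxy member, -46.3 kcal/mol, is lower than that for the methyl member, -44.3 kcal/mol.

What do the energies from the geometry calculation give for the two barriers? Here the calculation finds that the barrier in electronic energy above the separated molecules at B3LYP-D3(BJ)/def2-SVP in the gas phase for the methyl member, 15.0 kcal/mol, is higher than that for the acetoxy member, 12.3 kcal/mol.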